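`CO[B:2](OC)[CH2:1][C:6](c1ccco1)=[O:9]`

B2-O9 and B2-C1 are the two bonds at stake in `CO[B:2](OC)[CH2:1][C:6](c1ccco1)=[O:9]>>CO[B:2](OC)[O:9][C:6](c1ccco1)=[CH2:1]`: B2-O9 forms, B2-C1 breaks. The step drawn here, read from left to right, is a 1,3-shift of boron from carbon to oxygen in an alpha-boryl ketone.

A sceptic checks the drawing atom by atom. On the left, B2 carries two methoxy groups and is bonded to C1, a methylene carbon. C1 is bonded to the carbonyl carbon C6, C6 bears the furan ring, and O9 is the carbonyl oxygen on C6. B2 and O9 have no bond between them there; they are linked through C1 and C6, in a chain of four atoms. On the right, B2 carries the same two methoxy groups and is bonded to O9, so boron has three oxygens around it and no carbon. O9 stays on C6, and C1 is now a methylene end on C6. As drawn, C1-C6 rises to a double bond and C6-O9 drops to a single bond. C6 carries O9, C1 and a ring carbon of the furan on both sides. Nothing about the energy can be read off these structures, and no figure is taken on faith here.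

From here on, unless the sentence names something else, read every energy as electronic energy at B3LYP-D3(BJ)/def2-SVP in the gas phase and every barrier as measured from the minimum at the reactant end of the path. Throughout, bond orders are Wiberg bond orders in the IAO basis. In the calculation, along the path the bonds change in one stage.

Take B2-O9 and B2-C1: where do the atoms stand at the opening point of that stretch? The point at 1% of the stretch of the path in which the bonds change has an electronic energy at B3LYP-D3(BJ)/def2-SVP in the gas phase of 9.5 kcal/mol above the minimum at the reactant end of the path, with 2.35 Å for B2-O9 (bond order 0.08), 1.61 Å for B2-C1 (0.90).

Keep the eye on B2. At the next point to test, how strongly is it bonded to O9 and to C1? The point at 50% of that stretch has an energy of 24.9 kcal/mol, with 1.68 Å for B2-O9 (bond order 0.53), 1.76 Å for B2-C1 (0.69). The path goes on beyond the point at 50% of that stretch: the energy there is still 34.2 kcal/mol above the minimum at the product end of the path. The step comes out with a reaction energy of -9.3 kcal/mol between the minima at the two ends of the path, in electronic energy at B3LYP-D3(BJ)/def2-SVP in the gas phase.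

How high is the barrier of this shift? The calculation arrives at a barrier that comes to 25.6 kcal/mol above the minimum at the reactant end of the path, in electronic energy at B3LYP-D3(BJ)/def2-SVP in the gas phase. Beside it stands a barrier that comes to 24.4 kcal/mol above the minimum at the reactant end of the path, in electronic energy at ωB97M-V/def2-TZVP//B3LYP-D3(BJ)/def2-SVP in the gas phase.

Where does the transition state lie? 57% of the stretch of the path in which the bonds change lies before the transition state. And by the bond orders of B2-O9 and B2-C1? The two forming and breaking bonds have made 49% of their change in bond order at the transition state, on average: by that measure (under 40% early, over 60% late) it is central; where it lies on the way, in per cent of the stretch, is another measure.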